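`Cc1ccc([C@H:5]([CH:2]=[CH2:8])[O:9][C:6](C)=[CH2:1])cc1`

Look at C5: it carries a hydrogen, the oxygen O9, the vinyl carbon C2 and a benzene ring with a para methyl group. Now look at C6: it carries a methyl group, O9 and the methylene end C1. Here is the step as drawn: `Cc1ccc([C@H:5]([CH:2]=[CH2:8])[O:9][C:6](C)=[CH2:1])cc1>>Cc1ccc(/[CH:5]=[CH:2]/[CH2:8][CH2:1][C:6](C)=[O:9])cc1`.

As drawn, from left to right, this step is a Claisen-type [3,3]-sigmatropic rearrangement of an allyl vinyl or allyl aryl ether, sulfide or amine.

Which bonds change? C1-C8 forms and O9-C5 breaks. C6-O9 rises to a double bond and C5-C2 gains double-bond character. C1-C6 drops to a single bond, as does C2-C8. At the saddle point the reacting atoms form a ring of six atoms, a chair.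

What would you expect from these structures alone? The forecaster reasoned that the methyl group on C6 would donate electrons and help the carbonyl begin to form. It reasoned that the ring on C5 would stabilize the partial radical and cationic character developing at that carbon. The forecaster concluded that both effects should place the barrier below that of an unsubstituted allyl vinyl ether. For the overall energy, the forecaster reasoned that trading a carbon-oxygen single bond and a carbon-carbon double bond for a carbon-carbon single bond and a carbon-oxygen double bond would be strongly favourable. It expected extra stabilization from the new alkene in conjugation with the ring and from a methyl ketone in place of an aldehyde.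

So how high is the barrier? What follows is electronic energy at ωB97M-V/def2-TZVP on geometries from B3LYP-D3(BJ)/def2-SVP in the gas phase, with each barrier counted from the reactant at its lowest located minimum, wherever nothing else is named. The calculation finds a 29.8 kcal/mol barrier at ωB97M-V/def2-TZVP//B3LYP-D3(BJ)/def2-SVP in the gas phase, in electronic energy, above the reactant at its lowest located minimum. The blind forecast of 24.0 kcal/mol for the barrier in electronic energy above the reactant at its lowest located minimum at ωB97M-V/def2-TZVP//B3LYP-D3(BJ)/def2-SVP in the gas phase proved 5.8 kcal/mol too low.

Now walk through the kinds of energy. Zero-point energy brings you to a 28.4 kcal/mol barrier at ωB97M-V/def2-TZVP//B3LYP-D3(BJ)/def2-SVP in the gas phase, in electronic energy with zero-point energy, above the reactant at its lowest located minimum. Next stands a 28.1 kcal/mol barrier at ωB97M-V/def2-TZVP//B3LYP-D3(BJ)/def2-SVP in the gas phase, in enthalpy, above the reactant at its lowest located minimum. The free energy of activation is the difference in free energy between the saddle point and the reactant, the quantity that governs the rate of the step. The harmonic treatment delivers a 29.8 kcal/mol barrier at ωB97M-V/def2-TZVP//B3LYP-D3(BJ)/def2-SVP in the gas phase, in free energy (harmonic, 1 atm), above the reactant at its lowest located minimum. What about the low modes and the standard state? Their treatment yields a 29.1 kcal/mol barrier at ωB97M-V/def2-TZVP//B3LYP-D3(BJ)/def2-SVP in the gas phase, in free energy (low modes after Grimme, 1 M), above the reactant at its lowest located minimum.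

Keep the structures and change the method. One set of structures, the saddle point and the minima on both sides as optimised at B3LYP-D3(BJ)/def2-SVP, gives a barrier in electronic energy above the reactant at its lowest located minimum in the gas phase of 23.8 kcal/mol at B3LYP-D3(BJ)/def2-SVP, 21.5 kcal/mol at B3LYP-D3(BJ)/def2-TZVP, 30.2 kcal/mol at M06-2X/6-311+G(d,p), 29.1 kcal/mol at ωB97X-D/def2-TZVP and 29.8 kcal/mol at ωB97M-V/def2-TZVP. Take one shift from that set: from B3LYP-D3(BJ)/def2-SVP to M06-2X/6-311+G(d,p)//B3LYP-D3(BJ)/def2-SVP the barrier, counted from the reactant at its lowest located minimum, rises by 6.4 kcal/mol; both barriers are in electronic energy in the gas phase.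

Solvent enters last, and going from the gas phase to the SMD (solvation model based on density) continuum model of toluene at B3LYP-D3(BJ)/def2-SVP, in electronic energy, lowers the barrier, counted from the reactant at its lowest located minimum, by 1.4 kcal/mol. Turning to a second solvent, going from the gas phase to the SMD (solvation model based on density) continuum model of acetonitrile at B3LYP-D3(BJ)/def2-SVP, in electronic energy, lowers the barrier, counted from the reactant at its lowest located minimum, by 2.2 kcal/mol.

Where does the step lead? The path shows a -24.7 kcal/mol reaction energy at ωB97M-V/def2-TZVP//B3LYP-D3(BJ)/def2-SVP in the gas phase, in electronic energy, between the minima at the two ends of the path. The blind forecast of -23.0 kcal/mol for the reaction energy in electronic energy between the reactant and the product, each at its lowest located minimum at ωB97M-V/def2-TZVP//B3LYP-D3(BJ)/def2-SVP in the gas phase proved 1.4 kcal/mol too low, which counts as a hit.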